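Let us start with what sits on the four-membered ring of `CC(C)[C:9]1=[CH:1][C:8](=O)[C@@H:5]1C#N`. C5 carries the cyano group and a hydrogen, C9 carries the isopropyl group, C1 carries a hydrogen, and C8 is the carbonyl carbon, bonded to both C1 and C5. Here is the step we have on the board: `CC(C)[C:9]1=[CH:1][C:8](=O)[C@@H:5]1C#N>>CC(C)/[C:9]([CH:1]=[C:8]=O)=[CH:5]\C#N`.

As drawn, from left to right, this step is an electrocyclic ring opening of a cyclobutenone to a vinylketene.

We can read the changes off the drawing. C8-C5 breaks, C1-C9 drops to a single bond, C9-C5 rises to a double bond, and C8-C1 rises to a double bond, so the ring is gone and the oxygen ends up on the ketene carbon C8.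

What would we predict from these structures alone? The forecaster reasoned that the carbonyl carbon should weaken the bond next to it. It reasoned that the forming ketene should be stabilised. The forecaster expected the cyano group to rotate inward and to assist the opening, but it mistook the direction: the cyano group is trans to C1 in the drawn product, so it rotates outward. On that mistaken premise, the forecaster reasoned that inward rotation should lower the barrier against an unsubstituted ring. On the whole step, the forecaster reasoned that opening the ring should release energy, but that a ketene should cost energy. It expected the two effects to nearly cancel. The forecaster judged that conjugation with the cyano group along the open chain should tip the balance toward the open form.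

Now, how high is the climb? The level is ωB97M-V/def2-TZVP//B3LYP-D3(BJ)/def2-SVP in the gas phase and the energies are given in electronic energy, unless something else is named; a barrier is counted from the minimum at the reactant end of the path. For this opening the calculation gives a barrier in electronic energy above the minimum at the reactant end of the path at ωB97M-V/def2-TZVP//B3LYP-D3(BJ)/def2-SVP in the gas phase that comes to 21.7 kcal/mol. The blind forecast of 26.0 kcal/mol for the barrier in electronic energy above the minimum at the reactant end of the path at ωB97M-V/def2-TZVP//B3LYP-D3(BJ)/def2-SVP in the gas phase came out 4.3 kcal/mol too high.

So far we have the bare electronic energy, and we can go on from it. The next entry on the board is a barrier in electronic energy with zero-point energy above the minimum at the reactant end of the path at ωB97M-V/def2-TZVP//B3LYP-D3(BJ)/def2-SVP in the gas phase that comes to 20.2 kcal/mol. The enthalpy of activation is the difference in enthalpy between the saddle point and the reactant minimum, which puts vibrational and thermal terms on top of the electronic energy. Writing it out, we have a barrier in enthalpy above the minimum at the reactant end of the path at ωB97M-V/def2-TZVP//B3LYP-D3(BJ)/def2-SVP in the gas phase that comes to 20.2 kcal/mol. For the free energy, the calculation arrives at a barrier in free energy (harmonic, 1 atm) above the minimum at the reactant end of the path at ωB97M-V/def2-TZVP//B3LYP-D3(BJ)/def2-SVP in the gas phase that comes to 20.6 kcal/mol. The low modes treated after Grimme give a barrier in free energy (low modes after Grimme, 1 atm) above the minimum at the reactant end of the path at ωB97M-V/def2-TZVP//B3LYP-D3(BJ)/def2-SVP in the gas phase that comes to 20.4 kcal/mol. Changing the standard state brings us to a barrier in free energy (harmonic, 1 M) above the minimum at the reactant end of the path at ωB97M-V/def2-TZVP//B3LYP-D3(BJ)/def2-SVP in the gas phase that comes to 20.6 kcal/mol and to a barrier in free energy (low modes after Grimme, 1 M) above the minimum at the reactant end of the path at ωB97M-V/def2-TZVP//B3LYP-D3(BJ)/def2-SVP in the gas phase that comes to 20.4 kcal/mol.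

Next we vary the level of theory, and with the saddle point and the minima on both sides kept as optimised at B3LYP-D3(BJ)/def2-SVP, the barrier in electronic energy above the minimum at the reactant end of the path in the gas phase comes to 17.6 kcal/mol at B3LYP-D3(BJ)/def2-SVP, 21.9 kcal/mol at M06-2X/6-31G(d), 23.2 kcal/mol at ωB97X-D/def2-SVP, 22.0 kcal/mol at ωB97X-D/def2-TZVP and 21.7 kcal/mol at ωB97M-V/def2-TZVP. Taken against the geometry's own level, in electronic energy in the gas phase, the change from B3LYP-D3(BJ)/def2-SVP to M06-2X/6-31G(d)//B3LYP-D3(BJ)/def2-SVP raises the barrier, counted from the minimum at the reactant end of the path, by 4.2 kcal/mol. Likewise, in electronic energy in the gas phase, the change from B3LYP-D3(BJ)/def2-SVP to ωB97X-D/def2-SVP//B3LYP-D3(BJ)/def2-SVP raises the barrier, counted from the minimum at the reactant end of the path, by 5.6 kcal/mol. In the same way, in electronic energy in the gas phase, the change from B3LYP-D3(BJ)/def2-SVP to ωB97X-D/def2-TZVP//B3LYP-D3(BJ)/def2-SVP raises the barrier, counted from the minimum at the reactant end of the path, by 4.3 kcal/mol.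

Last, we surround the molecule with a continuum. Going from the gas phase to a conductor-like polarizable continuum model of acetonitrile at B3LYP-D3(BJ)/def2-SVP, in electronic energy, moves the barrier, counted from the minimum at the reactant end of the path, by 0.9 kcal/mol, which counts as about the same, and going from the gas phase to the SMD (solvation model based on density) continuum model of acetonitrile at B3LYP-D3(BJ)/def2-SVP, in electronic energy, raises the barrier, counted from the minimum at the reactant end of the path, by 1.4 kcal/mol. In the other solvent, going from the gas phase to a conductor-like polarizable continuum model of toluene at B3LYP-D3(BJ)/def2-SVP, in electronic energy, moves the barrier, counted from the minimum at the reactant end of the path, by 0.6 kcal/mol, which counts as about the same, and going from the gas phase to the SMD (solvation model based on density) continuum model of toluene at B3LYP-D3(BJ)/def2-SVP, in electronic energy, raises the barrier, counted from the minimum at the reactant end of the path, by 1.1 kcal/mol.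

Where does the step lead? We close it with a reaction energy in electronic energy between the minima at the two ends of the path at ωB97M-V/def2-TZVP//B3LYP-D3(BJ)/def2-SVP in the gas phase that comes to -2.1 kcal/mol. The geometry's own level has a reaction energy in electronic energy between the minima at the two ends of the path at B3LYP-D3(BJ)/def2-SVP in the gas phase that comes to -5.4 kcal/mol. The blind forecast of -3.0 kcal/mol for the reaction energy in electronic energy between the minima at the two ends of the path at ωB97M-V/def2-TZVP//B3LYP-D3(BJ)/def2-SVP in the gas phase came out 0.9 kcal/mol too low, which counts as a hit.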